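The bonds to be made and broken come straight off the drawn step: `C[C:1](=O)[O:8]/[C:7](C)=[N:2]/c1ccoc1>>C[C:1](=O)[N:2](c1ccoc1)[C:7](C)=[O:8]`. As drawn, from left to right, this step is a Mumm rearrangement. N2-C1 has to form and O8-C1 has to break, one new bond and one lost, both at C1. Two other bonds change order: C7-O8 rises to a double bond and C7-N2 drops to a single bond. The reactant holds these four atoms in one open chain: C1 joined to O8, O8 joined to C7, C7 doubly bonded to N2. C1 is an acetyl carbon, carrying a methyl group and a carbonyl oxygen, with O8 as its third neighbour. C7 carries a methyl group as well, along with O8 and N2. O8 is the bridging oxygen, single-bonded to both carbons. N2 is bonded to C7 and to a furan ring, attached through a ring carbon that is one atom removed from the ring oxygen. That ring has five atoms, four carbons and one oxygen, and none of its bonds appears among the changes. The methyl groups and the carbonyl oxygen on C1 stay on their carbons from left to right. In the product, N2 has three carbon neighbours, C1, C7 and the furan carbon, and it holds two acetyl groups. O8 is now a carbonyl oxygen on C7 alone.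

Geometries from B3LYP-D3(BJ)/def2-SVP; on them electronic energies in the gas phase, barriers from the reactant at its lowest located minimum. +2.3 kcal/mol: by so much this step's barrier moves from B3LYP-D3(BJ)/def2-SVP, 17.3 kcal/mol, to ωB97M-V/def2-TZVP, 19.6 kcal/mol. Its class, 110 steps computed alike, has a median of +1.9 kcal/mol for that change, with eight of ten from +0.8 kcal/mol to +2.7 kcal/mol: this step lies inside that span. Add the class's median to a barrier at B3LYP-D3(BJ)/def2-SVP: in eight of ten or more of these steps the sum lay within 1.1 kcal/mol of the barrier at ωB97M-V/def2-TZVP; on a next step of the class allow for as much. This step's own sum, 19.2 kcal/mol, misses its barrier at ωB97M-V/def2-TZVP by 0.4 kcal/mol: within the allowance; without the median added the miss is 2.3 kcal/mol; this step is itself among the 110 steps counted.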